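The bonds at stake can be read off `N(CCn1[n:6][n:3]c2c(ncn2c1=O)C(=O)N)(C(OC(C)(C)C)=O)c1ccc(cc1)Cl.Fc1ccc([CH2:9][Br:1])cc1>>CC(OC(N(c1ccc(cc1)Cl)CCn1[n:6][n+:3]([CH2:9]c2ccc(F)cc2)c2n(cnc2C(N)=O)c1=O)=O)(C)C.[Br-:1]`: N3-C9 forms and C9-Br1 breaks. The drawing shows an SN2 attack on an alkyl halide by the ring nitrogen of a pyridine-type heteroarene.

What surrounds the reacting atoms? C9 is the methylene carbon of the fluorobenzyl bromide, and it carries Br1 and the fluorinated benzene ring. The substrate holds a six-membered ring with a ring carbonyl, fused to a five-membered ring. In the ring with the carbonyl, N3 is bonded to N6 and to a fusion carbon, and the neighbouring carbon of the other ring bears the amide group. N6 is bonded on its other side to a ring nitrogen that carries a two-carbon chain, and that chain joins a nitrogen bearing a chlorophenyl ring and a tert-butoxycarbonyl group. In the product N3 carries a positive formal charge and Br1 is bromide.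

How long are the forming and breaking bonds at the transition state? The reactant has C9-Br1 at 1.97 Å in the path's first minimum. The computed saddle point has N3-C9 at 1.79 Å and C9-Br1 at 2.79 Å in the transition structure. The product has N3-C9 measuring 1.48 Å at the product end of the path.

How do these bonds stand in terms of bond order? Here, bond orders (Wiberg) and charges are those of GFN2-xTB. The computation shows a bond order of 0.61 for N3-C9 in the transition state and a bond order of 0.17 for C9-Br1. Next to these comes a bond order of 1.42 for N6-N3.

Which partner gives electrons? The substrate has given up charge at the saddle point, and the fluorobenzyl bromide has taken up charge at the transition state.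

How high is the climb?

Both geometries and energies stem from a neural network potential, OrbMol v2. Values are gas-phase electronic energy, counted from the two partners' complex, if nothing else is said. This step has a barrier that comes to 41.7 kcal/mol. The path started from one initial conformer. The potential approximates ωB97M-V/def2-TZVPD.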